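A: In `c1ccc(-c2c[c:11]([O:3][CH2:4][CH:1]=[CH2:2])[cH:7][cH:10][cH:8]2)cc1>>C1=C(c2ccccc2)[CH:8]=[CH:10][C@H:7]([CH2:2][CH:1]=[CH2:4])[C:11]1=[O:3]`, O3 sits on the ring carbon C11 and carries the chain C4, C1, C2. C4 is the methylene on O3, and the chain ends in the double bond C1-C2, with C2 as its methylene end. C7 is a ring neighbour of C11 and bears one hydrogen. The phenyl group stands on the ring carbon opposite C7.

B: Which bonds have to change?

A: C7-C2 forms and O3-C4 breaks. C11-O3 rises to a double bond, C4-C1 rises to a double bond, and C1-C2 drops to a single bond. In the ring, C7-C11 and C7-C10 drop to single bonds, and C10-C8 rises to a double bond. C7 then holds both its hydrogen and the chain.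

A: The step drawn here, read from left to right, is a Claisen-type [3,3]-sigmatropic rearrangement of an allyl vinyl or allyl aryl ether, sulfide or amine.

B: What shape does the saddle point take? How high is it, and from which starting point? What do other levels make of the same geometries, and what does a continuum solvent do?

A: In the calculation, the ring of O3, C4, C1, C2, C7 and C11 at the saddle point is a boat. For the height, unless the sentence names something else, read every energy as electronic energy at ωB97M-V/def2-TZVP on geometries from B3LYP-D3(BJ)/def2-SVP in the gas phase and every barrier as measured from the reactant at its lowest located minimum. The calculation gives a 45.4 kcal/mol barrier at ωB97M-V/def2-TZVP//B3LYP-D3(BJ)/def2-SVP in the gas phase, in electronic energy, above the reactant at its lowest located minimum.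

B: From where else can that climb be counted?

A: The minimum at the end of the path is a starting point of its own. Counted from there, the step has a 44.4 kcal/mol barrier at ωB97M-V/def2-TZVP//B3LYP-D3(BJ)/def2-SVP in the gas phase, in electronic energy, above the minimum at the reactant end of the path.

B: And the other levels?

A: On the geometries optimised at B3LYP-D3(BJ)/def2-SVP, the saddle point's and those of the minima on both sides, the barrier in electronic energy above the reactant at its lowest located minimum in the gas phase comes to 38.4 kcal/mol at B3LYP-D3(BJ)/def2-SVP, 36.0 kcal/mol at B3LYP-D3(BJ)/def2-TZVP, 47.5 kcal/mol at M06-2X/6-31G(d), 43.3 kcal/mol at ωB97X-D/6-311+G(d,p) and 45.4 kcal/mol at ωB97M-V/def2-TZVP.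

B: Set against the level of the geometries?

A: Keeping the functional, going from B3LYP-D3(BJ)/def2-SVP to B3LYP-D3(BJ)/def2-TZVP//B3LYP-D3(BJ)/def2-SVP, in electronic energy in the gas phase, lowers the barrier, counted from the reactant at its lowest located minimum, by 2.4 kcal/mol. Changing it, going from B3LYP-D3(BJ)/def2-SVP to ωB97X-D/6-311+G(d,p)//B3LYP-D3(BJ)/def2-SVP, in electronic energy in the gas phase, raises the barrier, counted from the reactant at its lowest located minimum, by 4.9 kcal/mol. Changing it once more, going from B3LYP-D3(BJ)/def2-SVP to M06-2X/6-31G(d)//B3LYP-D3(BJ)/def2-SVP, in electronic energy in the gas phase, raises the barrier, counted from the reactant at its lowest located minimum, by 9.1 kcal/mol.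

B: Now the solvents.

A: There are two solvents, each in two continuum models. For the first solvent, the barrier, counted from the reactant at its lowest located minimum, falls by 2.1 kcal/mol on the way from the gas phase into a conductor-like polarizable continuum model of acetonitrile, at B3LYP-D3(BJ)/def2-SVP, in electronic energy. In its other model, the barrier, counted from the reactant at its lowest located minimum, falls by 1.5 kcal/mol on the way from the gas phase into the SMD (solvation model based on density) continuum model of acetonitrile, at B3LYP-D3(BJ)/def2-SVP, in electronic energy. For the second solvent, the barrier, counted from the reactant at its lowest located minimum, falls by 1.1 kcal/mol on the way from the gas phase into a conductor-like polarizable continuum model of toluene, at B3LYP-D3(BJ)/def2-SVP, in electronic energy. In its other model, the barrier, counted from the reactant at its lowest located minimum, moves by 0.8 kcal/mol on the way from the gas phase into the SMD (solvation model based on density) continuum model of toluene, at B3LYP-D3(BJ)/def2-SVP, in electronic energy: the two values count as about the same.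

B: Where does the step lead?

A: The step has a 9.7 kcal/mol reaction energy at ωB97M-V/def2-TZVP//B3LYP-D3(BJ)/def2-SVP in the gas phase, in electronic energy, between the minima at the two ends of the path. The path has a 10.9 kcal/mol reaction energy at B3LYP-D3(BJ)/def2-SVP in the gas phase, in electronic energy, between the minima at the two ends of the path.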